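Four bonds to hydrogen carry this step, `C[C:6]1=[CH:3][CH2:4][CH2:13][CH:12]=[C:2]1F.O=C1OC(=O)[CH:11]=[CH:5]1>>C[c:6]1[cH:3][cH:4][cH:13][cH:12][c:2]1F.O=C1OC(=O)[CH2:11][CH2:5]1`: H4-C4 and C13-H13 break, and H4-C5 and H13-C11 form. The step drawn here, read from left to right, is a transfer of two hydrogens from a dihydroarene to an alkene, drawn as one step. The two hydrogens leave neighbouring ring carbons, C4 and C13, of `C[C:6]1=[CH:3][CH2:4][CH2:13][CH:12]=[C:2]1F`, a six-membered ring with a methyl group on C6 and a fluorine on C2. The carbons that take them up, C5 and C11, are the alkene carbons of the five-membered ring in `O=C1[CH:5]=[CH:11]C(=O)O1`. C5-C11 drops to a single bond, and C4-C13 gains double-bond character.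

A chemist reading this result wants one number for what the step costs, and that request splits into several parts. How high is the barrier? Counted from where? And how much does the number move when the method changes and the geometries stay put?

For what comes next, the level is ωB97M-V/def2-TZVP//B3LYP-D3(BJ)/def2-SVP in the gas phase, the energies are given in electronic energy and a barrier is counted from the separated molecules, unless something else is named. Our two molecules face a 28.1 kcal/mol barrier at ωB97M-V/def2-TZVP//B3LYP-D3(BJ)/def2-SVP in the gas phase, in electronic energy, above the separated molecules.

There is a second place to start the count. The same saddle point then carries a 33.3 kcal/mol barrier at ωB97M-V/def2-TZVP//B3LYP-D3(BJ)/def2-SVP in the gas phase, in electronic energy, above the complex of the two partners.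

How far apart do the two starting points lie? Counted from the complex of the two partners the barrier in electronic energy at B3LYP-D3(BJ)/def2-SVP in the gas phase is 7.3 kcal/mol higher than counted from the separated molecules. The depth of the complex is no sharp number here: in a double-zeta basis close partners borrow each other's basis functions, and that lowers both the complex and the transition state by a few kcal/mol against the separated molecules.

Now hold the structures fixed and change the method alone. On the geometries optimised at B3LYP-D3(BJ)/def2-SVP, the saddle point's and those of the minima on both sides, the barrier in electronic energy above the separated molecules in the gas phase comes to 16.3 kcal/mol at B3LYP-D3(BJ)/def2-SVP, 25.0 kcal/mol at M06-2X/6-31G(d), 16.9 kcal/mol at PBE0-D3(BJ)/def2-TZVP and 28.1 kcal/mol at ωB97M-V/def2-TZVP. Two of these can be read directly against the method that made the geometries. Set against B3LYP-D3(BJ)/def2-SVP, M06-2X/6-31G(d)//B3LYP-D3(BJ)/def2-SVP raises the barrier, counted from the separated molecules, by 8.7 kcal/mol; both barriers are in electronic energy in the gas phase. Next, set against B3LYP-D3(BJ)/def2-SVP, PBE0-D3(BJ)/def2-TZVP//B3LYP-D3(BJ)/def2-SVP moves the barrier, counted from the separated molecules, by 0.6 kcal/mol: the two values count as about the same; both barriers are in electronic energy in the gas phase.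

Where does the step lead? It ends in `Cc1ccccc1F` and `O=C1CCC(=O)O1`. The path has a reaction energy of -41.5 kcal/mol at B3LYP-D3(BJ)/def2-SVP in the gas phase, in electronic energy, between the minima at the two ends of the path. The step has a reaction energy of -40.4 kcal/mol at ωB97M-V/def2-TZVP//B3LYP-D3(BJ)/def2-SVP in the gas phase, in electronic energy, between the minima at the two ends of the path.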